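`CC[C:3]([CH:5]=[CH2:9])=[CH2:8].O=[N+]([O-])[CH:7]=[CH2:2]`

Six carbons make up the ring in which everything happens: C3, C5 and C9 and C8 of the diene `C=CC(=C)CC`, and C7 and C2 of the nitroalkene `C=C[N+](=O)[O-]`. With labels the step reads `CC[C:3]([CH:5]=[CH2:9])=[CH2:8].O=[N+]([O-])[CH:7]=[CH2:2]>>CC[C:3]1=[CH:5][CH2:9][C@@H:7]([N+](=O)[O-])[CH2:2][CH2:8]1`. C9-C7 forms and C8-C2 forms. C5-C3 rises to a double bond. C9-C5 drops to a single bond, C3-C8 drops to a single bond, and C7-C2 drops to a single bond. The product `CC[C:3]1=[CH:5][CH2:9][C@@H:7]([N+](=O)[O-])[CH2:2][CH2:8]1` is a cyclohexene that carries the ethyl group on C3 and the nitro group on C7. The saddle point that was located is the endo one.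

How high is the barrier of this step? And how many different answers does one and the same saddle point allow, depending on what is counted?

A convention comes before any number: the level is ωB97M-V/def2-TZVP//B3LYP-D3(BJ)/def2-SVP in the gas phase and the energies are given in electronic energy, unless something else is named; a barrier is counted from the separated molecules. On these terms the calculation finds a barrier in electronic energy above the separated molecules at ωB97M-V/def2-TZVP//B3LYP-D3(BJ)/def2-SVP in the gas phase that comes to 14.2 kcal/mol.

That is the bare electronic energy. Zero-point energy is the vibrational energy that a molecule keeps even in its lowest state, and it differs between the saddle point and the starting molecules. Including it leads to a barrier in electronic energy with zero-point energy above the separated molecules at ωB97M-V/def2-TZVP//B3LYP-D3(BJ)/def2-SVP in the gas phase that comes to 16.1 kcal/mol. The next kind of energy is the enthalpy, with a barrier in enthalpy above the separated molecules at ωB97M-V/def2-TZVP//B3LYP-D3(BJ)/def2-SVP in the gas phase that comes to 15.3 kcal/mol. What does the free energy make of it? Here the computed value is a barrier in free energy (harmonic, 1 atm) above the separated molecules at ωB97M-V/def2-TZVP//B3LYP-D3(BJ)/def2-SVP in the gas phase that comes to 29.4 kcal/mol. As a shift, going from electronic energy to free energy (harmonic, 1 atm) at B3LYP-D3(BJ)/def2-SVP in the gas phase raises the barrier, counted from the separated molecules, by 15.1 kcal/mol. Treating the soft vibrations differently yields a barrier in free energy (low modes after Grimme, 1 atm) above the separated molecules at ωB97M-V/def2-TZVP//B3LYP-D3(BJ)/def2-SVP in the gas phase that comes to 29.8 kcal/mol. With the other standard state the same treatment leaves a barrier in free energy (low modes after Grimme, 1 M) above the separated molecules at ωB97M-V/def2-TZVP//B3LYP-D3(BJ)/def2-SVP in the gas phase that comes to 27.9 kcal/mol.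

Now the geometries stay as they are and only the method for the energy is exchanged. What does each one say? Side by side, the barrier in electronic energy above the separated molecules in the gas phase, always with the saddle point and the minima on both sides as optimised at B3LYP-D3(BJ)/def2-SVP, comes to 6.2 kcal/mol at B3LYP-D3(BJ)/def2-SVP, 10.4 kcal/mol at B3LYP-D3(BJ)/def2-TZVP, 13.1 kcal/mol at M06-2X/def2-TZVP, 8.4 kcal/mol at PBE0-D3(BJ)/def2-TZVP and 14.2 kcal/mol at ωB97M-V/def2-TZVP. Against the method that supplied the geometries, in electronic energy in the gas phase, the change from B3LYP-D3(BJ)/def2-SVP to B3LYP-D3(BJ)/def2-TZVP//B3LYP-D3(BJ)/def2-SVP raises the barrier, counted from the separated molecules, by 4.2 kcal/mol. For the next functional, in electronic energy in the gas phase, the change from B3LYP-D3(BJ)/def2-SVP to M06-2X/def2-TZVP//B3LYP-D3(BJ)/def2-SVP raises the barrier, counted from the separated molecules, by 6.9 kcal/mol. For the third, in electronic energy in the gas phase, the change from B3LYP-D3(BJ)/def2-SVP to PBE0-D3(BJ)/def2-TZVP//B3LYP-D3(BJ)/def2-SVP raises the barrier, counted from the separated molecules, by 2.1 kcal/mol.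

The surroundings remain. What does a solvent model do to the barrier? For the first solvent, going from the gas phase to a conductor-like polarizable continuum model of toluene at B3LYP-D3(BJ)/def2-SVP, in electronic energy, moves the barrier, counted from the separated molecules, by 0.1 kcal/mol, which counts as about the same. For the second, going from the gas phase to a conductor-like polarizable continuum model of acetonitrile at B3LYP-D3(BJ)/def2-SVP, in electronic energy, moves the barrier, counted from the separated molecules, by 0.4 kcal/mol, which counts as about the same.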